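Start at the reactant end of the path, with the two molecules as drawn: `O=[C:4]=[C:3](F)F.Clc1cccc(C[C:6]#[CH:8])c1>>O=[C:4]1[C:3](F)(F)[CH:8]=[C:6]1Cc1cccc(Cl)c1`. As drawn, from left to right, this step is a [2+2] cycloaddition of a ketene with an alkyne to a cyclobutenone.

One partner is `O=[C:4]=[C:3](F)F`. Its C4 carries the oxygen and is doubly bonded to C3, and C3 carries both fluorines. The other partner is `Clc1cccc(C[C:6]#[CH:8])c1`. C6 and C8 share the triple bond. C8 is the terminal carbon with its one hydrogen, and C6 is joined to a methylene group, which leads on to a benzene ring with a chlorine in the meta position.

Now read across the arrow. The product `O=[C:4]1[C:6](Cc2cccc(Cl)c2)=[CH:8][C:3]1(F)F` holds a four-membered ring. Two bonds form: C3-C8 joins the difluoro carbon to the terminal alkyne carbon, and C4-C6 joins the carbonyl carbon to the alkyne carbon that bears the methylene group. C3-C4 drops to a single bond. C6-C8 goes from a triple bond to a double bond, and that double bond is part of the ring. The oxygen stays on C4, the two fluorines stay on C3, and the side chain stays on C6.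

The drawing shows where the atoms end up. It leaves open how C3-C8 and C4-C6 get there, and what the step costs. To follow them, by bond order is meant the Wiberg bond order in the IAO basis. Here the level is B3LYP-D3(BJ)/def2-SVP in the gas phase, energies are told in electronic energy and a barrier is measured from the complex of the two partners, save where something else is named.

Where on the way does the transition state lie? 17% of the stretch of the path in which the bonds change lies before the transition state. How far have the two forming bonds come at that point? The two forming bonds have made 23% of their change in bond order at the transition state, on average: by that measure (under 40% early, over 60% late) it is early; where it lies on the way, in per cent of the stretch, is another measure.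

The atoms to look at now are C3 with C8, and C4 with C6. At 17% of the stretch of the path in which the bonds change, the electronic energy at B3LYP-D3(BJ)/def2-SVP in the gas phase is 10.0 kcal/mol above the complex of the two partners, with C3-C8 at 2.74 Å (bond order 0.10), C4-C6 at 1.92 Å (0.36).

How high is the climb? The calculation gives a barrier that comes to 10.0 kcal/mol in electronic energy above the complex of the two partners at B3LYP-D3(BJ)/def2-SVP in the gas phase. Beside it stands a barrier that comes to 12.2 kcal/mol in electronic energy above the complex of the two partners at ωB97M-V/def2-TZVP//B3LYP-D3(BJ)/def2-SVP in the gas phase.

Do C3-C8 and C4-C6 change together, or one after the other? Along the path C4-C6 changes before C3-C8.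

Then take the same two pairs of atoms once more, C3 with C8 and C4 with C6. At 50% of the stretch of the path in which the bonds change, the electronic energy at B3LYP-D3(BJ)/def2-SVP in the gas phase is 5.3 kcal/mol above the complex of the two partners, with C3-C8 at 2.50 Å (bond order 0.34), C4-C6 at 1.56 Å (0.79).

The path goes on beyond the point at 50% of that stretch: the energy there is still 71.6 kcal/mol above the minimum at the product end of the path. For the step as a whole, the calculation arrives at a -66.3 kcal/mol reaction energy in electronic energy between the minima at the two ends of the path at B3LYP-D3(BJ)/def2-SVP in the gas phase.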